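`CC[C:4](=[C:7]=[O:1])[C:5](C)=[O:2].[CH:10]#[CH:3]>>CC[c:4]1[c:7](=[O:1])[cH:3][cH:10][o:2][c:5]1C`

`C[C:5](=[O:2])[C:4](C(F)(F)F)=[C:7]=[O:1].[CH:10]#[CH:3]>>C[c:5]1[o:2][cH:10][cH:3][c:7](=[O:1])[c:4]1C(F)(F)F`

The two reactions drawn here belong to one class: read from left to right, each is a [4+2] cycloaddition of an alpha-oxoketene with an alkyne to a 4H-pyran-4-one.

Common to both reactions is the partner ethyne, with its triple bond C10-C3, and the frame of the alpha-oxoketene: an acetyl group, in which C5 carries a methyl group and the carbonyl oxygen O2, stands on C4 of a ketene unit running from C4 through C7 to O1. Two bonds form, the same two in each member: O2-C10 joins the acetyl oxygen to one ethyne carbon, and C7-C3 joins the central ketene carbon to the other. As drawn, no bond breaks. O2-C5 drops to a single bond, C4-C7 drops to a single bond, C5-C4 rises to a double bond, and C10-C3 becomes a double bond. The one group that is changed stands on C4: an ethyl group in the ethyl member, a trifluoromethyl group in the trifluoromethyl member. No new bond ends on C4; it is directly bonded to C7, an atom of a forming bond, and to C5. Each product is a six-membered ring of C4, C7, C3, C10, O2 and C5, with O1 as a ketone oxygen on C7, the methyl group on C5 and the varied group on C4.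

The two barriers have one kind of zero: the separated molecules; a gap is called only where it is larger than 1.0 kcal/mol; the kind of energy and the medium stay the same throughout: electronic energy, in the gas phase; the geometries come from B3LYP-D3(BJ)/def2-SVP for both levels.

For the ethyl member the barrier at M06-2X/def2-TZVP is 26.3 kcal/mol, for the trifluoromethyl member it is 23.0 kcal/mol, a gap of 3.3 kcal/mol with the trifluoromethyl member as the lower.

At ωB97M-V/def2-TZVP one finds a barrier of 25.0 kcal/mol for the ethyl member and of 22.4 kcal/mol for the trifluoromethyl member; between the two lies a gap of 2.6 kcal/mol, the trifluoromethyl member being the lower.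

With the change of level the ethyl member's barrier moves by -1.3 kcal/mol and the trifluoromethyl member's by -0.6 kcal/mol; taken as the trifluoromethyl member's barrier less the ethyl member's, the gap is -3.3 kcal/mol at M06-2X/def2-TZVP and -2.6 kcal/mol at ωB97M-V/def2-TZVP, a move of 0.7 kcal/mol.

Over 333 counted pairs, made of 229 reactions of this class, a single barrier moves by a median of 0.9 kcal/mol, the gap of a pair by a median of 0.3 kcal/mol, signs left aside; eight of ten gaps keep within 0.5 kcal/mol; among the 231 pairs with a called gap at M06-2X/def2-TZVP the order is the same at ωB97M-V/def2-TZVP for 212, the other way round for none and too close to call for 19; this pair is one of those counted.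

With a further pair of the class in view, carry the gap over from M06-2X/def2-TZVP to ωB97M-V/def2-TZVP unchanged and allow 0.5 kcal/mol, which covers eight cases of ten; against a gap's 0.3 kcal/mol, a barrier's own median move is 0.9 kcal/mol: twice as much or more; the 0.5 kcal/mol comes from the spread of the gaps' moves and holds nothing of the error of either level.

The gap of this pair moves by 0.7 kcal/mol, which lies beyond the 0.5 kcal/mol of eight in ten; and the order stands: the lower barrier is the trifluoromethyl member's at M06-2X/def2-TZVP and at ωB97M-V/def2-TZVP.

How often such an estimate holds was counted on some computed cases of the class; for further cases it may hold less often.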